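`FC(F)[CH2:3][OH:4].C[C:2](C)=[N:9]CC#N`

Notes to self on this step. C3 carries O4 with H4 on it, H3, one further hydrogen and a difluoromethyl group. C2 carries two methyl groups and is double-bonded to N9, and N9 carries a cyanomethyl group.

The step as drawn: `FC(F)[CH2:3][OH:4].C[C:2](C)=[N:9]CC#N>>FC(F)[CH:3]=[O:4].C[CH:2](C)[NH:9]CC#N`. As drawn, from left to right, this step is an uncatalysed transfer of two hydrogens from an alcohol to an imine.

Read off the drawing: H3 leaves C3 and ends up on C2, and H4 leaves O4 and ends up on N9. So H3-C2 and H4-N9 form, while H3-C3 and O4-H4 break. C3-O4 rises to a double bond and C2-N9 drops to a single bond.

From the structures alone, the forecaster pictured H4 going over as a proton to the basic N9 and H3 going over as a hydride to the electrophilic C2. It reasoned that proton motion would be cheap, so O4-H4 should stretch first and H4-N9 should form ahead of H3-C2. The forecaster concluded that the path should cross one saddle in two stages, a proton shift and then a hydride shift. It argued that the difluoromethyl group on C3 should make H3 a poor hydride donor. The forecaster argued that the cyanomethyl group should make N9 less willing to take the proton. The two methyl groups on C2 should make that carbon less electrophilic. The forecaster judged that these groups would push the barrier up. The forecaster expected a transition state roughly midway between the two ends of the path.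

Now to the calculation. The level is B3LYP-D3(BJ)/def2-SVP in the gas phase, the energies are given in electronic energy and a barrier is counted from the complex of the two partners, unless something else is named. Charges are IAO charges and bond orders are Wiberg bond orders in the IAO basis.

The four bonds to watch are H3-C2, H4-N9, H3-C3 and O4-H4. 25% of the way along the stretch of the path in which the bonds change, the electronic energy at B3LYP-D3(BJ)/def2-SVP in the gas phase lies 19.6 kcal/mol above the complex of the two partners; H3-C2 measures 1.72 Å (bond order 0.10), H4-N9 measures 1.45 Å (0.24), H3-C3 measures 1.12 Å (0.82), O4-H4 measures 1.03 Å (0.64).

Where does the transition state lie? The transition state comes at 42% of the stretch of the path in which the bonds change.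

How high is it? The calculation gives a barrier that comes to 37.1 kcal/mol above the complex of the two partners, in electronic energy at ωB97M-V/def2-TZVP//B3LYP-D3(BJ)/def2-SVP in the gas phase. On the path itself it finds a barrier that comes to 29.3 kcal/mol above the complex of the two partners, in electronic energy at B3LYP-D3(BJ)/def2-SVP in the gas phase. The blind forecast of 40.0 kcal/mol for the barrier in electronic energy above the complex of the two partners at B3LYP-D3(BJ)/def2-SVP in the gas phase came out 10.7 kcal/mol too high.

On the position of the transition state, the blind forecast that the transition state would be central holds: at the transition state the four forming and breaking bonds stand, on average, at 52% of their change in bond order; under 40% counts as early and over 60% as late, so it is central; the per cent of the stretch measures something else, the place on the way. H4 and H3 are the atoms to compare there. O4-H4 and H4-N9 are about equally far along at the transition state, and H3-C3 and H3-C2 are about equally far along at the transition state. At the transition state, H4-N9 is further along than H3-C2.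

Do H4-N9 and H3-C2 change together or one after the other? The blind forecast that H4-N9 would change before H3-C2 along the path has the numbers leaning in its favour: they put H4-N9 ahead, though not by enough on every measure for a firm call. As for the profile, the forecast that the path would run in two stages does not hold: the path has a single stage.

The bonds to look at now are H3-C3 and O4-H4. 96% of the way along the stretch of the path in which the bonds change, the electronic energy at B3LYP-D3(BJ)/def2-SVP in the gas phase lies 11.3 kcal/mol above the complex of the two partners; H3-C2 measures 1.12 Å (bond order 0.84), H4-N9 measures 1.02 Å (0.87), H3-C3 measures 1.83 Å (0.08), O4-H4 measures 1.93 Å (0.04).

From the point at 96% of that stretch the energy has 10.3 kcal/mol yet to fall to the minimum at the product end of the path. The step has a reaction energy of 1.0 kcal/mol between the minima at the two ends of the path, in electronic energy at B3LYP-D3(BJ)/def2-SVP in the gas phase.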